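`FC(F)[C@@:3]12O[C@@H:6]([CH:7]=[CH:1]1)[C:2](C(F)(F)F)=[C:9]2C(F)(F)F`

The bridgehead C3 carries a difluoromethyl group and is bonded to the bridging oxygen, to C1 and to C9. The other bridgehead, C6, carries a hydrogen and is bonded to the same oxygen, to C7 and to C2. C2 and C9 are joined by a double bond, and each carries a trifluoromethyl group. C1 and C7 are joined by the second double bond, and each carries one hydrogen. The reaction as drawn is `FC(F)[C@@:3]12O[C@@H:6]([CH:7]=[CH:1]1)[C:2](C(F)(F)F)=[C:9]2C(F)(F)F>>FC(F)[c:3]1o[cH:6][c:2](C(F)(F)F)[c:9]1C(F)(F)F.[CH:1]#[CH:7]`. The step drawn here, read from left to right, is a retro-Diels-Alder loss of an alkyne from a 7-oxanorbornadiene to a furan. C3-C1 and C6-C7 break, C1 and C7 leave as the alkyne, and the furan keeps the oxygen, C3, C6, C2 and C9.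

The forecaster reasoned that opening the bicyclic skeleton and forming the furan should favour the products. It reasoned that the departing alkyne would be a poor energetic sink and that the step should cost energy overall. The forecaster reasoned that the fluorinated groups would splay apart in the furan and that this should trim both the barrier and the reaction energy.

How high does the saddle point lie above the reactant? Energies are given in electronic energy at ωB97M-V/def2-TZVP//B3LYP-D3(BJ)/def2-SVP in the gas phase, unless something else is named, and a barrier is counted from the reactant at its lowest located minimum. For the climb to the saddle point, the calculation finds a 42.2 kcal/mol barrier in electronic energy above the reactant at its lowest located minimum at ωB97M-V/def2-TZVP//B3LYP-D3(BJ)/def2-SVP in the gas phase. The blind forecast of 32.0 kcal/mol for the barrier in electronic energy above the reactant at its lowest located minimum at ωB97M-V/def2-TZVP//B3LYP-D3(BJ)/def2-SVP in the gas phase was 10.2 kcal/mol too low.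

That number is one of several for the same saddle point, and the kind of energy comes first. Including zero-point energy leaves a 39.1 kcal/mol barrier in electronic energy with zero-point energy above the reactant at its lowest located minimum at ωB97M-V/def2-TZVP//B3LYP-D3(BJ)/def2-SVP in the gas phase. The enthalpy scale shows a 39.7 kcal/mol barrier in enthalpy above the reactant at its lowest located minimum at ωB97M-V/def2-TZVP//B3LYP-D3(BJ)/def2-SVP in the gas phase. The harmonic treatment of free energy gives a 38.6 kcal/mol barrier in free energy (harmonic, 1 atm) above the reactant at its lowest located minimum at ωB97M-V/def2-TZVP//B3LYP-D3(BJ)/def2-SVP in the gas phase. The treatment of the low modes after Grimme gives a 38.7 kcal/mol barrier in free energy (low modes after Grimme, 1 atm) above the reactant at its lowest located minimum at ωB97M-V/def2-TZVP//B3LYP-D3(BJ)/def2-SVP in the gas phase. The standard state fixes the reference concentration or pressure at which every dissolved species is counted. Changing it gives a 38.6 kcal/mol barrier in free energy (harmonic, 1 M) above the reactant at its lowest located minimum at ωB97M-V/def2-TZVP//B3LYP-D3(BJ)/def2-SVP in the gas phase and a 38.7 kcal/mol barrier in free energy (low modes after Grimme, 1 M) above the reactant at its lowest located minimum at ωB97M-V/def2-TZVP//B3LYP-D3(BJ)/def2-SVP in the gas phase.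

The level of theory is the next variable, while the geometries stay the same. On the geometries optimised at B3LYP-D3(BJ)/def2-SVP, the saddle point's and those of the minima on both sides, the barrier in electronic energy above the reactant at its lowest located minimum in the gas phase comes to 37.0 kcal/mol at B3LYP-D3(BJ)/def2-SVP, 41.1 kcal/mol at M06-2X/6-31G(d), 41.6 kcal/mol at PBE0-D3(BJ)/def2-TZVP and 42.2 kcal/mol at ωB97M-V/def2-TZVP. Two offsets from the level of the geometries complete the comparison. Set against B3LYP-D3(BJ)/def2-SVP, M06-2X/6-31G(d)//B3LYP-D3(BJ)/def2-SVP raises the barrier, counted from the reactant at its lowest located minimum, by 4.1 kcal/mol, both in electronic energy in the gas phase. Set against B3LYP-D3(BJ)/def2-SVP, PBE0-D3(BJ)/def2-TZVP//B3LYP-D3(BJ)/def2-SVP raises the barrier, counted from the reactant at its lowest located minimum, by 4.6 kcal/mol, both in electronic energy in the gas phase.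

What remains is where the step leads. The step has a reaction energy of 14.0 kcal/mol in electronic energy between the minima at the two ends of the path at ωB97M-V/def2-TZVP//B3LYP-D3(BJ)/def2-SVP in the gas phase. The same step has a reaction energy of 11.6 kcal/mol in electronic energy between the minima at the two ends of the path at B3LYP-D3(BJ)/def2-SVP in the gas phase. The step also has a reaction energy of 18.9 kcal/mol in electronic energy between the separate, relaxed molecules of the two sides at ωB97M-V/def2-TZVP//B3LYP-D3(BJ)/def2-SVP in the gas phase. On the energy of the whole step, the blind forecast of 8.0 kcal/mol for the reaction energy in electronic energy between the separate, relaxed molecules of the two sides at ωB97M-V/def2-TZVP//B3LYP-D3(BJ)/def2-SVP in the gas phase was 10.9 kcal/mol too low.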